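`FC(F)(F)[C:10]([CH:9]=[C:4]=[O:7])=[O:6].C1CC([CH:2]=[O:5])C1`

Are O6-C2 and C4-O5 the bonds to be made, and which bonds are to be broken, in `FC(F)(F)[C:10]([CH:9]=[C:4]=[O:7])=[O:6].C1CC([CH:2]=[O:5])C1>>FC(F)(F)[C:10]1=[CH:9][C:4](=[O:7])[O:5][C@H:2](C2CCC2)[O:6]1`?

The step drawn here, read from left to right, is a [4+2] cycloaddition of an alpha-oxoketene with a carbonyl compound to a 1,3-dioxin-4-one.

What are the two molecules on the left? One is the alpha-oxoketene. Its chain is O7, C4, C9, C10: O7 is double-bonded to C4, C4 is double-bonded to C9, and C9 carries a hydrogen and is singly bonded to C10. C10 is a ketone carbon, double-bonded to O6 and bearing a trifluoromethyl group. The other molecule is cyclobutanecarbaldehyde, in which C2 is the aldehyde carbon, double-bonded to O5 and bearing a hydrogen and a cyclobutyl group.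

What stands on the right? One molecule stands there, with a six-membered ring of four carbons and two oxygens: C10, C9, C4, O5, C2 and O6.

Which bonds are new? O6-C2 forms, joining the ketone oxygen to the aldehyde carbon. C4-O5 forms, joining the central ketene carbon to the aldehyde oxygen.

Which bonds are gone? No bond is lost outright; the drawing shows changes of bond order. C9-C4 drops to a single bond. O6-C10 drops to a single bond. C2-O5 drops to a single bond. C10-C9 rises to a double bond.

What do the reacting atoms bear in the product? C2 bears the two ring oxygens beside its hydrogen and cyclobutyl group, and the product is drawn with one configuration at this carbon. C4 is an ester carbon, bonded to O5 and O7. C10 is a ring carbon bonded to O6.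

Reaction energies are differences between the separate, relaxed molecules of the two sides; both levels are run on one set of geometries, from B3LYP-D3(BJ)/def2-SVP; all energies are electronic energies in the gas phase.

This step's reaction energy is -32.6 kcal/mol at B3LYP-D3(BJ)/def2-SVP and -24.1 kcal/mol at B3LYP-D3(BJ)/def2-TZVP; the shift is +8.5 kcal/mol.

In this class, with 473 steps counted, the same change of level shifts the reaction energy by +7.6 kcal/mol in the median, by +6.4 kcal/mol to +9.2 kcal/mol in eight of ten; this step, one of those counted, lies inside that span.

For a further step in this class, the estimate of the reaction energy at B3LYP-D3(BJ)/def2-TZVP is the value at B3LYP-D3(BJ)/def2-SVP plus 7.6 kcal/mol, usually to within 1.6 kcal/mol, as far as that span reaches from the median; the margin is on the shift between the two levels alone, not on how accurate either level is.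

Worked on this step, -32.6 kcal/mol plus 7.6 kcal/mol makes -25.0 kcal/mol; the value computed at B3LYP-D3(BJ)/def2-TZVP is -24.1 kcal/mol; the difference, 0.9 kcal/mol, is inside the margin.

How often such an estimate holds was counted on some computed cases of the class; for further cases it may hold less often.

With the geometries unchanged, a better level, ωB97M-V/def2-TZVP, gives this step a reaction energy of -30.3 kcal/mol.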